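`C[SiH:1](C)[C@H:6]1[CH:8]=[CH:2][CH:7]=[C:9]1c1cc(F)cc(F)c1`

Let us start at the board with what sits where. The dimethylsilyl group hangs on C6, the one saturated carbon of the five-membered ring. Next to C6 stand C9, which bears the difluorophenyl ring, and C8, which bears a hydrogen. This is the step we have in front of us: `C[SiH:1](C)[C@H:6]1[CH:8]=[CH:2][CH:7]=[C:9]1c1cc(F)cc(F)c1>>C[SiH:1](C)[C@@H:8]1[CH:6]=[C:9](c2cc(F)cc(F)c2)[CH:7]=[CH:2]1`.

As drawn, from left to right, this step is a [1,5]-sigmatropic shift of a silyl group around a cyclopentadiene ring.

Reading the drawing, we see that Si1-C6 breaks and Si1-C8 forms. Inside the ring, C6-C9 rises to a double bond and C2-C7 rises to a double bond. C8-C2 drops to a single bond and C7-C9 drops to a single bond. The difluorophenyl ring stays on C9 throughout.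

What should we make of this with the structures alone? From the structures one would expect silicon to bridge C6 and C8 on its way across. The forecaster reasoned that the large, diffuse orbitals of silicon would tolerate such a bridged arrangement. The forecaster expected the difluorophenyl ring to stay conjugated with the diene on both sides, so the step should sit close to thermoneutral. The forecaster judged that the fluorines should lower the barrier a little. With no strong driving force in either direction, the transition state should be symmetric and central. The breaking Si1-C6 bond and the forming Si1-C8 bond should change together. The forecaster concluded that the path should run in one stage.

Now we walk along the path. What follows is electronic energy at B3LYP-D3(BJ)/def2-SVP in the gas phase wherever nothing else is named, with each barrier counted from the minimum at the reactant end of the path. By bond order is meant the Wiberg bond order in the IAO basis.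

Where does the transition state lie? The transition state comes at 43% of the stretch of the path in which the bonds change. Here we look at Si1 and its two ring neighbours, C6 and C8: at 43% of the stretch of the path in which the bonds change the electronic energy at B3LYP-D3(BJ)/def2-SVP in the gas phase is 14.7 kcal/mol above the minimum at the reactant end of the path, with Si1-C8 at 2.18 Å (bond order 0.39), Si1-C6 at 2.19 Å (0.39). The climb to this saddle point comes out as a barrier of 14.7 kcal/mol in electronic energy above the minimum at the reactant end of the path at B3LYP-D3(BJ)/def2-SVP in the gas phase. Beside it stands a barrier of 13.0 kcal/mol in electronic energy above the minimum at the reactant end of the path at ωB97M-V/def2-TZVP//B3LYP-D3(BJ)/def2-SVP in the gas phase. On the height of the climb, the blind forecast of 14.0 kcal/mol for the barrier in electronic energy above the minimum at the reactant end of the path at B3LYP-D3(BJ)/def2-SVP in the gas phase was 0.7 kcal/mol too low, which counts as a hit.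

How do the two silicon-carbon bonds compare along the path? Si1-C8 reaches half of its change at 43% of the stretch of the path in which the bonds change, and Si1-C6 reaches half of its change at 42% of that stretch. At the transition state, Si1-C6 and Si1-C8 are about equally far along. As for the sequence, the blind forecast that the two bonds would change together along the path is left without a verdict here. The forecast that the transition state would be central holds: judged by how far the bond changes have come, the transition state is central. The forecast that the path would run in one stage holds: along the path the bonds change in one stage.

We go on down the far side and return to Si1-C8 and Si1-C6: at 99% of the stretch of the path in which the bonds change the electronic energy at B3LYP-D3(BJ)/def2-SVP in the gas phase is 6.7 kcal/mol above the minimum at the reactant end of the path, with Si1-C8 at 1.97 Å (bond order 0.72), Si1-C6 at 2.62 Å (0.07). At 99% of that stretch the path is not yet at its end: the energy there lies 4.8 kcal/mol above the minimum at the product end of the path. The calculation gives a reaction energy of 1.9 kcal/mol in electronic energy between the minima at the two ends of the path at B3LYP-D3(BJ)/def2-SVP in the gas phase.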